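`Br/[CH:4]=[CH:7]/[CH:6]=[CH2:2].CN1C(=O)[CH:3]=[CH:1]C1=O`

Both reactions share the same partner for the diene, `CN1C(=O)[CH:3]=[CH:1]C1=O`, which reacts at its ring double bond C3-C1. Both dienes also share the same chain of four carbons, C2, C6, C7 and C4, with C2 as the methylene end and C2-C6 and C7-C4 drawn as double bonds. Two bonds form, C2-C3 and C4-C1, so a new six-membered ring closes on the five-membered imide ring. C3-C1, C2-C6 and C7-C4 each drop to a single bond, and C6-C7 rises to a double bond. Each reaction passes through an exo transition state in which the reacting atoms form a ring of six atoms.

The one change is the group on C4: a bromo group in `[CH2:2]=[CH:6]/[CH:7]=[CH:4]/Br`, a nitro group in `[CH2:2]=[CH:6]/[CH:7]=[CH:4]/[N+](=O)[O-]`. C4 is itself a reacting atom, one that gains a bond. C2 lies at the other end of the diene, three bonds away. What does this exchange do to the barrier? Does it touch the bond that forms at C4, the bond at the other end of the diene, or both?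

Energies are given in electronic energy at ωB97M-V/def2-TZVP//B3LYP-D3(BJ)/def2-SVP in the gas phase, unless something else is named, and a barrier is counted from the separated molecules. For the bromo diene the calculation arrives at a barrier of 16.3 kcal/mol in electronic energy above the separated molecules at ωB97M-V/def2-TZVP//B3LYP-D3(BJ)/def2-SVP in the gas phase for the bromo member. For the nitro diene the step comes to a barrier of 17.3 kcal/mol in electronic energy above the separated molecules at ωB97M-V/def2-TZVP//B3LYP-D3(BJ)/def2-SVP in the gas phase for the nitro member. Set side by side, the barrier in electronic energy above the separated molecules at ωB97M-V/def2-TZVP//B3LYP-D3(BJ)/def2-SVP in the gas phase of the bromo member lies 1.1 kcal/mol below that of the nitro member.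

Next come the transition states, one bond at a time. The group stands on C4. The bond to ask about now is C4-C1, the one that C4 gains. How long is it in each member? C4-C1 at the transition state of the nitro member, 2.31 Å, is shorter than that bond at the transition state of the bromo member, 2.36 Å. The other new bond, C2-C3, joins the methylene end of the diene to the imide ring. What is its length? C2-C3 at the transition state of the nitro member, 2.26 Å, is longer than that bond at the transition state of the bromo member, 2.20 Å. How do the two new bonds stand against each other within one member? C4-C1 at the transition state of the bromo member, 2.36 Å, is longer than C2-C3, 2.20 Å. In the other member, C4-C1 at the transition state of the nitro member, 2.31 Å, is longer than C2-C3, 2.26 Å.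

A second measure of the two bonds comes next. Bond orders are Wiberg bond orders in the IAO basis, at B3LYP-D3(BJ)/def2-SVP. Turning to the progress of each bond, C2-C3 and C4-C1 are about equally far along at the transition state of the nitro member. Across the pair, the two members are about the same in the share of its change in bond order that C2-C3 has made and the share of its change in bond order that C4-C1 has made, all at the transition state. As for the place of the saddle point on the path, the transition state is early in both members.

Where does each step end, once C2-C3 and C4-C1 have closed the six-membered ring? The reaction energy in electronic energy between the separate, relaxed molecules of the two sides at ωB97M-V/def2-TZVP//B3LYP-D3(BJ)/def2-SVP in the gas phase for the nitro member, -51.4 kcal/mol, and that for the bromo member, -52.3 kcal/mol, are about the same.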